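`C/[CH:1]=[N+:7](/C)[O-:5].C1COC([C:2]#[N:3])O1>>C[C@H:1]1[N:7](C)[O:5][C:2](C2OCCO2)=[N:3]1`

`C=C/[CH:1]=[N+:7](/C)[O-:5].C1COC([C:2]#[N:3])O1>>C=C[C@@H:1]1[N:7](C)[O:5][C:2](C2OCCO2)=[N:3]1`

As drawn, from left to right, either reaction is a 1,3-dipolar cycloaddition of a nitrone to a cyano group.

One change separates the two drawings: C1 carries a methyl group in the methyl member and a vinyl group in the vinyl member. Every other atom is the same in both, so one account covers the two. In the nitrone, C1 bears a hydrogen and is double-bonded to N7. N7 carries the positive formal charge, its own methyl group and O5, and O5 carries the negative formal charge. The partner is a five-membered ring of two oxygens and three carbons. The ring carbon between the two oxygens bears the cyano group, with C2 triple-bonded to N3. Two bonds form: C1-N3 and O5-C2. Nothing breaks outright as drawn. C1-N7 drops to a single bond, and N3-C2 is triple in the reactant and double in the product. Note to self on position: the changed group sits directly on C1, an atom that gains a bond. Each product is a new five-membered ring running C1, N7, O5, C2, N3, with one oxygen, two nitrogens and two carbons. C2 keeps the oxygen-containing ring as a substituent, N7 keeps its methyl group, and C1 keeps the methyl or vinyl group. The vinyl group's carbon-carbon double bond is still drawn in its product.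

The geometries come from the gas phase for both media; either member's barrier starts from the separated molecules; at 1.0 kcal/mol or less a gap counts as too close to call; the kind of energy and the level stay the same throughout: electronic energy, at B3LYP-D3(BJ)/def2-SVP.

In the gas phase the barrier is 6.4 kcal/mol for the methyl member and 9.8 kcal/mol for the vinyl member, a gap of 3.4 kcal/mol with the methyl member as the lower.

The methyl member comes to a barrier of 8.9 kcal/mol in a conductor-like polarizable continuum model of toluene, the vinyl member to one of 11.9 kcal/mol; between the two lies a gap of 3.0 kcal/mol, the methyl member being the lower.

The barriers move by +2.5 kcal/mol for the methyl member and by +2.1 kcal/mol for the vinyl member between the gas phase and the conductor-like model of toluene; the vinyl member's barrier less the methyl member's makes a gap of +3.4 kcal/mol before the change and of +3.0 kcal/mol after, a move of 0.4 kcal/mol.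

Across 36 counted pairs of 31 reactions in this class, 2.2 kcal/mol is the median size of a barrier's move and 0.5 kcal/mol that of a gap's; eight of ten gaps move by 1.5 kcal/mol or less; among the 26 pairs with a called gap in the gas phase the order is the same in the conductor-like model of toluene for 23, the other way round for none and too close to call for 3; this pair is among those counted.

As for a further pair of this class, the gap in the conductor-like model of toluene is usually found within 1.5 kcal/mol of the gap in the gas phase; against a gap's 0.5 kcal/mol, a barrier's own median move is 2.2 kcal/mol: twice as much or more; the 1.5 kcal/mol comes from the spread of the gaps' moves and holds nothing of the error of the continuum model.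

Here the gap moves by 0.4 kcal/mol and so lies within the 1.5 kcal/mol that eight of ten keep; the pair's order holds: the methyl member has the lower barrier in the gas phase and in the conductor-like model of toluene.

How often such an estimate holds was counted on some computed cases of the class; for further cases it may hold less often.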